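The question is how high the barrier of the step `C/[N+:8]([CH2-:5])=[CH:7]/[C:4](C)=O.C/[CH:1]=[CH:2]/OC(F)(F)F>>C[N:8]1[CH2:5][C@@H:2](OC(F)(F)F)[C@H:1](C)[C@H:7]1[C:4](C)=O` is and what that number depends on.

On the dipole, C7 bears the acetyl group, N8 bears a methyl group, and C5 is a bare methylene end carrying the formal negative charge beside the positive N8. On the alkene, C1 bears a methyl group and C2 the trifluoromethoxy group. The bonds that form are C7-C1 and C5-C2, and they close a five-membered ring through N8. The step drawn here, read from left to right, is a 1,3-dipolar cycloaddition of an azomethine ylide to an alkene.

The forecaster reasoned that the acetyl group would stabilize the dipole and that this would raise the barrier. The forecaster thought that the fluorines would pull density from the oxygen on C2 and leave the alkene only mildly nucleophilic. A trans alkene with two substituents should also slow the step. The forecaster argued that two double bonds would give way to two single bonds and that the charge-separated dipole would be neutralized. The reaction energy should therefore be strongly negative. Lost conjugation in the dipole should reduce the gain slightly.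

To put a figure on this, the level is ωB97M-V/def2-TZVP//B3LYP-D3(BJ)/def2-SVP in the gas phase, the energies are given in electronic energy and a barrier is counted from the separated molecules, unless something else is named. The transition state computed for this step is the endo one; the exo one lies lower in energy. Endo and exo go by the alkene's methyl group here, and not by its ether group. The calculation gives a barrier of 8.4 kcal/mol in electronic energy above the separated molecules at ωB97M-V/def2-TZVP//B3LYP-D3(BJ)/def2-SVP in the gas phase. On the barrier itself, the blind forecast of 15.0 kcal/mol for the barrier in electronic energy above the separated molecules at ωB97M-V/def2-TZVP//B3LYP-D3(BJ)/def2-SVP in the gas phase came out 6.6 kcal/mol too high.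

Next on the ladder of energies comes a barrier of 9.4 kcal/mol in electronic energy with zero-point energy above the separated molecules at ωB97M-V/def2-TZVP//B3LYP-D3(BJ)/def2-SVP in the gas phase. The following rung is a barrier of 9.0 kcal/mol in enthalpy above the separated molecules at ωB97M-V/def2-TZVP//B3LYP-D3(BJ)/def2-SVP in the gas phase. The free energy of activation is the difference in free energy between the saddle point and the starting state, the quantity that enters a rate expression. Free energy stands at a barrier of 22.4 kcal/mol in free energy (harmonic, 1 atm) above the separated molecules at ωB97M-V/def2-TZVP//B3LYP-D3(BJ)/def2-SVP in the gas phase. Treating the low modes after Grimme yields a barrier of 23.4 kcal/mol in free energy (low modes after Grimme, 1 atm) above the separated molecules at ωB97M-V/def2-TZVP//B3LYP-D3(BJ)/def2-SVP in the gas phase. A change of standard state brings a barrier of 20.5 kcal/mol in free energy (harmonic, 1 M) above the separated molecules at ωB97M-V/def2-TZVP//B3LYP-D3(BJ)/def2-SVP in the gas phase and a barrier of 21.5 kcal/mol in free energy (low modes after Grimme, 1 M) above the separated molecules at ωB97M-V/def2-TZVP//B3LYP-D3(BJ)/def2-SVP in the gas phase.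

All of these count from the separated molecules. The other starting point is the complex of the two partners, with a barrier of 15.5 kcal/mol in electronic energy above the complex of the two partners at ωB97M-V/def2-TZVP//B3LYP-D3(BJ)/def2-SVP in the gas phase. In free energy, this zero yields a barrier of 17.1 kcal/mol in free energy (low modes after Grimme, 1 M) above the complex of the two partners at ωB97M-V/def2-TZVP//B3LYP-D3(BJ)/def2-SVP in the gas phase. Between the two zeros, counted from the complex of the two partners the barrier in electronic energy at B3LYP-D3(BJ)/def2-SVP in the gas phase is 9.6 kcal/mol higher than counted from the separated molecules. One caution: in a basis of this size each partner borrows the other's basis functions once the two are close, which lowers the complex and the transition state by a few kcal/mol against the separated molecules (basis-set superposition).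

The step ends with a reaction energy that comes to -45.4 kcal/mol in electronic energy between the minima at the two ends of the path at ωB97M-V/def2-TZVP//B3LYP-D3(BJ)/def2-SVP in the gas phase. The two sides show a reaction energy that comes to -58.9 kcal/mol in electronic energy between the separate, relaxed molecules of the two sides at ωB97M-V/def2-TZVP//B3LYP-D3(BJ)/def2-SVP in the gas phase. The blind forecast of -42.0 kcal/mol for the reaction energy in electronic energy between the separate, relaxed molecules of the two sides at ωB97M-V/def2-TZVP//B3LYP-D3(BJ)/def2-SVP in the gas phase came out 16.9 kcal/mol too high.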